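`CC[C@:1]1(C2OCCO2)[CH2:2][C:7](=O)[O:4]1>>CC[C:1](C1OCCO1)=[O:4].O=[C:7]=[CH2:2]`

`CC[C@@:1]1(c2ccccc2OC)[CH2:2][C:7](=O)[O:4]1>>CC[C:1](c1ccccc1OC)=[O:4].O=[C:7]=[CH2:2]`

Read from left to right, both reactions drawn here are of one class: each is a [2+2] cycloreversion of a beta-lactone to a ketene and a carbonyl compound.

The two structures differ in one group, the one on C1: the 1,3-dioxolan-2-yl member carries there a saturated five-membered ring with two oxygen atoms, bound through the carbon that stands between those oxygens, and the 2-methoxyphenyl member carries a benzene ring with a methoxy group on the ring carbon next to the point of attachment. In each reactant the four-membered ring is made up of C1, C2, C7 and O4: C7 is the carbonyl carbon of the lactone, O4 the ring oxygen, C2 a methylene group, and C1 a carbon that bears no hydrogen and holds an ethyl group besides the changed group. In both reactions the ring opens at two opposite bonds: C2-C1 breaks and O4-C7 breaks. As drawn, no new bond forms between atoms that were apart. The two remaining ring bonds change in drawn order: C1-O4 rises to a double bond, and C2-C7 rises to a double bond. The changed group is bound directly to a reacting atom, C1, and none of its own bonds is among those that change. Each reaction gives two products. C2 and C7, with the carbonyl oxygen of the lactone, form ketene, the same molecule in both members. C1 and O4 become the carbonyl group of a ketone that carries the ethyl group and the changed group.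

A barrier means, for both members, the height above the reactant at its lowest located minimum; both kinds of energy rest on the geometries computed at B3LYP-D3(BJ)/def2-SVP, and the harmonic frequencies are computed there too; the level B3LYP-D3(BJ)/def2-SVP and the gas phase hold for every barrier here; two barriers that lie 1.0 kcal/mol or less apart count as too close to call; 298.15 K and 1 atm, ideal gas, are the conditions of the free energies.

In electronic energy, the 1,3-dioxolan-2-yl member has a barrier of 54.7 kcal/mol and the 2-methoxyphenyl member one of 48.5 kcal/mol, a gap of 6.2 kcal/mol with the 2-methoxyphenyl member as the lower.

For the 1,3-dioxolan-2-yl member the barrier in free energy is 50.8 kcal/mol, for the 2-methoxyphenyl member it is 46.0 kcal/mol; the gap is 4.8 kcal/mol, and the lower barrier is the 2-methoxyphenyl member's.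

The change from electronic energy to free energy moves the 1,3-dioxolan-2-yl member's barrier by -3.9 kcal/mol and the 2-methoxyphenyl member's by -2.5 kcal/mol; the 2-methoxyphenyl member's barrier less the 1,3-dioxolan-2-yl member's makes a gap of -6.2 kcal/mol before the change and of -4.8 kcal/mol after, a move of 1.4 kcal/mol.

Among 170 counted pairs that 138 reactions of the class form, barriers move by 3.4 kcal/mol in the median, gaps by 0.5 kcal/mol, each taken without its sign; in eight of ten pairs the gap moves by 0.8 kcal/mol at most; among the 129 pairs with a called gap in electronic energy the order is the same in free energy for 115, the other way round for none and too close to call for 14; this pair is among those counted.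

As for a further pair of this class, take the gap in electronic energy as the estimate of the gap in free energy, usually to within 0.8 kcal/mol; a single barrier is another matter: its median move, 3.4 kcal/mol, is at least twice the gap's, 0.5 kcal/mol; these numbers leave aside how near the harmonic treatment comes to the truth.

Here the gap moves by 1.4 kcal/mol and so lies beyond the 0.8 kcal/mol that eight of ten keep; the 2-methoxyphenyl member has the lower barrier in electronic energy and in free energy alike: the order holds.

How often such an estimate holds was counted on some computed cases of the class; for further cases it may hold less often.

On the same geometries the more reliable ωB97M-V/def2-TZVP gives electronic barriers of 58.7 kcal/mol for the 1,3-dioxolan-2-yl member and 56.2 kcal/mol for the 2-methoxyphenyl member.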